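A forecaster taking up this case has the drawn structures, the bonds marked to change and the setting of the calculation. It cannot see how high the barrier stands or how far any bond has come at the saddle point. What it can see is this reaction: `C(=O)(OCC)/[CH:1]=[CH:7]/C=C\CCCCC.[CH:9]1=[CH:2]C[CH:3]=[CH:5]1.FC(F)(F)c1cc(C(F)(F)F)cc(c1)NC(=S)Nc1cc(C(F)(F)F)cc(C(F)(F)F)c1>>O=C([C@@H:1]1[C@H:2]2C[C@H:3]([CH:5]=[CH:9]2)[C@H:7]1/C=C\CCCCC)OCC.FC(F)(F)c1cc(cc(c1)C(F)(F)F)NC(Nc1cc(C(F)(F)F)cc(c1)C(F)(F)F)=S`. The reaction is a Diels-Alder reaction of an unsaturated carbonyl compound with a thiourea or squaramide beside it.

The drawing can be read directly. C7 and C1 are the two carbons of a double bond in the substrate, with the ester group on C1 and the second double bond of the chain attached to C7. The cyclopentadiene holds C3, C5, C9 and C2 in a row, and its ring methylene joins C2 to C3. Two bonds form, C7-C3 and C1-C2, and none is marked to break. In the product C7-C1, C3-C5 and C9-C2 are single bonds, and C5-C9 is a double bond. The diaryl thiourea appears unchanged on both sides.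

The forecaster reasoned that the thiourea should bind the ester carbonyl oxygen and lower the acceptor orbital of the alkene. It expected the ester group to make C7 the electrophilic end. The diene should then attack C7 first, with negative charge building on C1 and flowing into the ester. The forecaster concluded that C7-C3 should be the more advanced bond at the transition state and that C1-C2 should be noticeably longer. It expected the thiourea to increase this imbalance because stabilizing enolate-like charge should reward a more polar transition state. The group on C7 was thought to moderate the effect slightly and leave the ranking of the two bonds intact. For the barrier, the forecaster reasoned from simple acrylates with cyclopentadiene. A bound pair of partners should raise the apparent barrier, and substitution at C7 should add a little more. Thiourea activation should pay part of this back.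

Behind both energies and geometries stands a neural network potential, OrbMol v2. The potential imitates ωB97M-V with def2-TZVPD. Geometries and energies both carry a correction from a small network taught on related steps at the potential's target DFT level. Barriers start from the path's first minimum, as gas-phase electronic energy; at the start of the path the molecules lie together as one complex.

For the overall step the calculation shows an energy of reaction of -16.4 kcal/mol from the first minimum to the last, the products lying together as one complex. The step carries an activation barrier of 20.7 kcal/mol. The blind guess of 18.0 kcal/mol for the barrier ended up 2.7 kcal/mol too low. The start is one located arrangement of the partners, in one conformer, which need not be the lowest.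

The next question concerns the bonds themselves. The bond orders are Wiberg values, taken from GFN2-xTB. The saddle point shows a C7-C3 bond order of 0.37 at the transition state and a C1-C2 bond order of 0.27. The alkene of the substrate has a C7-C1 bond order of 1.38. Within the cyclopentadiene the computation shows a C3-C5 bond order of 1.43, a C5-C9 bond order of 1.41 and a C9-C2 bond order of 1.47.

The distances remain. The product has C7-C3 measuring 1.57 Å at the product end of the path and a C1-C2 distance of 1.57 Å at the end of the path. The optimised saddle point shows C7-C3 at 2.11 Å. The forecast of 2.08 Å for C7-C3 ended up 0.03 Å too short. The second new bond shows C1-C2 of length 2.27 Å in the transition state. The forecast of 2.55 Å for C1-C2 came out 0.28 Å too long. A hydrogen bond that is not drawn joins a hydrogen on nitrogen of the diaryl thiourea to a carbonyl oxygen at all three points. A hydrogen bond that is not drawn joins another hydrogen on nitrogen of the diaryl thiourea to a carbonyl oxygen at all three points. The carbonyl group on the alkene lies under the diene (endo), and the other approach is not told here.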